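`Cl[C:6]([CH:2]=[C:7]=[O:5])=[O:3].C[CH:8]=[O:4]`

Which bonds have to be made and broken at O3, C8, C7 and O4 in `Cl[C:6]([CH:2]=[C:7]=[O:5])=[O:3].C[CH:8]=[O:4]>>C[C@H:8]1[O:3][C:6](Cl)=[CH:2][C:7](=[O:5])[O:4]1`?

As drawn, from left to right, this step is a [4+2] cycloaddition of an alpha-oxoketene with a carbonyl compound to a 1,3-dioxin-4-one.

Which molecules meet? On the left, C7 is the ketene carbon, double-bonded to O5 and to C2. C2 bears one hydrogen and the acid chloride carbon C6, which carries chlorine and is double-bonded to O3. The partner is acetaldehyde: its carbonyl carbon C8 bears a methyl group and a hydrogen and is double-bonded to O4.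

Which bonds are new, and which are gone? O3-C8 forms, and C7-O4 forms. No two bonded atoms part. C8-O4 drops to a single bond, O3-C6 drops to a single bond, C2-C7 drops to a single bond, and C6-C2 rises to a double bond.

What is the product? It is one molecule with a six-membered ring of C8, O3, C6, C2, C7 and O4. In that ring, C6 bears chlorine, C7 is a carbonyl carbon with O5 outside the ring, and C8 is a stereocentre with its methyl group and hydrogen.

All energies are electronic energies in the gas phase; by reaction energy is meant the difference between the separate, relaxed molecules of the two sides; the geometries come from B3LYP-D3(BJ)/def2-SVP and stay the same at both levels.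

For this step the calculation gives a reaction energy of -18.2 kcal/mol at B3LYP/def2-SVP and of -22.5 kcal/mol at B3LYP-D3(BJ)/def2-SVP: a shift of -4.3 kcal/mol.

In this class, with 473 steps counted, the median shift is -6.1 kcal/mol, with eight of ten between -7.6 kcal/mol and -4.3 kcal/mol; this step, one of those counted, lies at the upper end of that span.

As to a further step of the class, take 6.1 kcal/mol off the value at B3LYP/def2-SVP, and the result estimates its reaction energy at B3LYP-D3(BJ)/def2-SVP, with a margin of 1.8 kcal/mol, that span's farthest reach from its median; it is the shift's spread that the margin measures: how near either level comes to the true value is another matter.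

This step by the rule: -18.2 kcal/mol less 6.1 kcal/mol comes to -24.3 kcal/mol; the value computed at B3LYP-D3(BJ)/def2-SVP is -22.5 kcal/mol; the difference, 1.8 kcal/mol, is inside the margin.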